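`O=[N+]([O-])c1cccc([N+:8]([CH-:6][CH:9]=[CH2:5])=[CH2:4])c1`

The bonds that have to be made and changed, C4-C5, N8-C4, C9-C5 and C6-C9, stand between the labelled atoms of `O=[N+]([O-])c1cccc([N+:8]([CH-:6][CH:9]=[CH2:5])=[CH2:4])c1>>O=[N+]([O-])c1cccc([N:8]2[CH:6]=[CH:9][CH2:5][CH2:4]2)c1`. The step drawn here, read from left to right, is a 1,5-electrocyclisation of a C-vinyl azomethine ylide. The reactant is an open chain of five atoms, C4, N8, C6, C9 and C5, in that sequence. N8 carries the formal positive charge and is double-bonded to C4, a methylene end. C6, a carbon with one hydrogen, carries the formal negative charge and is singly bonded to N8 and to C9. C9 also holds one hydrogen and is double-bonded to C5, the second methylene end. The third substituent on N8 is a benzene ring with a nitro group meta to the nitrogen. The product has no formal charge at N8 or C6. It is a five-membered ring of one nitrogen and four carbons, with the nitrophenyl group on N8. C4-C5 is the new bond, joining the two methylene ends and closing that ring. No connection between two atoms is lost. N8-C4 drops to a single bond, C9-C5 drops to a single bond, and C6-C9 rises to a double bond. The energies are electronic, in the gas phase; both levels are run on one set of geometries, from B3LYP-D3(BJ)/def2-SVP; a reaction energy is the difference between the reactant and the product, each at its lowest located minimum. The reaction energy of this step is -45.4 kcal/mol at B3LYP-D3(BJ)/def2-SVP, -51.2 kcal/mol at ωB97M-V/def2-TZVP, a shift of -5.8 kcal/mol. For this class (124 counted steps), the shift has its median at -6.4 kcal/mol; -8.1 kcal/mol to -3.9 kcal/mol holds eight of ten; this step is among those counted and lies inside that span. On a further step of the class, the reaction energy at ωB97M-V/def2-TZVP is estimated as the one at B3LYP-D3(BJ)/def2-SVP less 6.4 kcal/mol, give or take 2.5 kcal/mol (how far the span above reaches from its median); the margin tells how well the one level can stand in for the other in this class, not how accurate either is. On this step: -45.4 kcal/mol less 6.4 kcal/mol gives -51.8 kcal/mol, against -51.2 kcal/mol at ωB97M-V/def2-TZVP, a gap of 0.6 kcal/mol, inside the margin.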